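`COC(=O)[C:9]1=[C:5](Oc2ccccc2)[N:1](C)[C:8](=[O:2])[C:10]1=[O:7]`

Which bonds have to be broken and made, N1-C8 and C8-C10 among them, as you read `COC(=O)[C:9]1=[C:5](Oc2ccccc2)[N:1](C)[C:8](=[O:2])[C:10]1=[O:7]>>COC(=O)[C:9](/[C:5](Oc1ccccc1)=[N:1]/C)=[C:10]=[O:7].[C-:8]#[O+:2]`? As drawn, from left to right, this step is a loss of carbon monoxide from a pyrrole-2,3-dione to an imidoylketene.

Start with the reactant, `COC(=O)[C:9]1=[C:5](Oc2ccccc2)[N:1](C)[C:8](=[O:2])[C:10]1=[O:7]`. What does its ring hold? It has five atoms: N1, C8, C10, C9 and C5. N1 bears a methyl group and is bonded to both C5 and C8. C8 is a carbonyl carbon, doubly bonded to O2, and its ring neighbour C10 is another carbonyl carbon, doubly bonded to O7. C9 bears the methyl ester group, C5 bears a phenoxy group, and these two ring carbons are joined by the double bond C9-C5.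

What has to happen to this ring? Two bonds break, N1-C8 and C8-C10. Those are the two links that tie C8 to the ring, so C8 leaves with O2 as `[C-:8]#[O+:2]`, and C8-O2 rises to a triple bond. Does any bond form between atoms that were apart in the reactant? No: each remaining change is a change of order between neighbours. The open chain that stays behind is `C/[N:1]=[C:5](\Oc1ccccc1)[C:9](=[C:10]=[O:7])C(=O)OC`, and no ring remains in it apart from that of the phenoxy group. N1-C5 rises to a double bond, which gives an imine link between N1, still bearing its methyl group, and C5, still bearing its phenoxy group. C9-C5 drops to a single bond and C10-C9 rises to a double bond, so C10 now bears double bonds to both C9 and O7, the ketene unit, while C9 keeps the ester group.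

Gas phase, electronic energies, barriers from the reactant at its lowest located minimum; the geometries come from B3LYP-D3(BJ)/def2-SVP. The barrier of this step: 43.8 kcal/mol at B3LYP/def2-SVP; 42.7 kcal/mol at B3LYP-D3(BJ)/def2-SVP; the move, -1.1 kcal/mol. The 125 steps of its class computed alike show -0.6 kcal/mol in the median for that change, eight of ten between -1.1 kcal/mol and -0.2 kcal/mol: this step lies at the lower edge of that span. For a next step of this class computed alike: add the class's median to the barrier at B3LYP/def2-SVP and allow for 0.5 kcal/mol: in eight of ten or more of these steps the sum lay that near the barrier at B3LYP-D3(BJ)/def2-SVP. For this step too the sum came within the allowance: 43.2 kcal/mol, 0.5 kcal/mol from its barrier at B3LYP-D3(BJ)/def2-SVP; with nothing added the two barriers lie 1.1 kcal/mol apart; this step is itself among the 125 steps counted.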